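What can be read off the drawing alone? The reactant `C=[CH:6][CH2:9][CH:7]=[O:8]` is a chain of four carbons. At one end stands a terminal alkene, at the other an aldehyde group, and the methylene carbon C9 lies between them. C6 is the inner alkene carbon and bears the hydrogen H6. C7 is the carbonyl carbon; it bears the hydrogen H7 and is doubly bonded to O8. The products are carbon monoxide `[C-]#[O+]`, the allene `C=C=C` and a hydrogen molecule `[H][H]`.

Which bonds have to change to get there? C7-H7 breaks, C6-H6 breaks, and C9-C7 breaks. H7-H6 forms. C9-C6, drawn single in the reactant, rises to a double bond in the allene, and C7-O8 rises from a double bond to the triple bond of carbon monoxide. At the transition state H6, C6, C9, C7 and H7 make a ring of five atoms, and O8 stays outside it.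

What would one expect with nothing but these structures? The forecaster reasoned that a vinylic hydrogen is strongly bound and poorly disposed to leave. It reasoned further that an allene is an uncomfortable arrangement of double bonds, so that the products should lie above the reactant. The forecaster concluded that the transition state would lie close to the products and that the barrier would be very high. As to the sequence, the forecaster pictured the two hydrogens converging first, with H7-H6 expected to be built while C9-C7 would still be only stretched. It thought that the carbonyl carbon could keep hold of C9 until the hydrogens had gone. The cleavage of the carbon chain should then finish beyond the saddle, so that the path would run as two events through one transition state.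

Before any of this can be tested, two conventions have to be known. On the energies, energies are given in electronic energy at B3LYP-D3(BJ)/def2-SVP in the gas phase, unless something else is named, and a barrier is counted from the minimum at the reactant end of the path. On the bonds, the bond orders are of Wiberg's kind, in the IAO basis and the charges are IAO charges.

The place to look is the top of the path, at the four bonds of the ring that form or break. In the calculation, 51% into the stretch of the path in which the bonds change, the electronic energy at B3LYP-D3(BJ)/def2-SVP in the gas phase stands at 83.8 kcal/mol above the minimum at the reactant end of the path; H7-H6 is 0.91 Å long (bond order 0.58), C7-H7 is 1.69 Å long (0.27), C6-H6 is 1.55 Å long (0.33), C9-C7 is 2.14 Å long (0.39). Where exactly does the saddle stand? The transition state comes at 53% of the stretch of the path in which the bonds change. On its position, the blind forecast that the transition state would be late holds: judged by how far the bond changes have come, the transition state is late.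

How high is the top? The computed path shows an 83.8 kcal/mol barrier in electronic energy above the minimum at the reactant end of the path at B3LYP-D3(BJ)/def2-SVP in the gas phase. A second level on the same geometry yields an 87.2 kcal/mol barrier in electronic energy above the minimum at the reactant end of the path at ωB97M-V/def2-TZVP//B3LYP-D3(BJ)/def2-SVP in the gas phase. For the height, the blind forecast of 78.0 kcal/mol for the barrier in electronic energy above the minimum at the reactant end of the path at B3LYP-D3(BJ)/def2-SVP in the gas phase was 5.8 kcal/mol too low.

Do the hydrogens and the carbon chain part company in their timing? Two markers speak to it: H7-H6 reaches half of its change at 47% of the stretch of the path in which the bonds change, and C9-C7 reaches half of its change at 44% of that stretch. At the saddle itself, C9-C7 and H7-H6 are about equally far along at the transition state. The blind forecast that H7-H6 would change before C9-C7 along the path stays open: the calculation does not settle it. Concerning the shape of the path, the forecast that the path would run in two stages does not hold: the path has a single stage.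

What remains to be checked is the product end, where the three fragments ought to be recognisable in the same four bonds. There, 97% into the stretch of the path in which the bonds change, the electronic energy at B3LYP-D3(BJ)/def2-SVP in the gas phase stands at 68.7 kcal/mol above the minimum at the reactant end of the path; H7-H6 is 0.77 Å long (bond order 0.94), C7-H7 is 2.16 Å long (0.04), C6-H6 is 2.23 Å long (0.02), C9-C7 is 2.37 Å long (0.11).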